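The question is how high the barrier of the reaction `CO[C:1]1=[CH:10][C@H:6]2[O:2][C:8](=O)[C@@H:11]1[C:3](C)=[C:7]2SC>>CO[c:1]1[cH:10][cH:6][c:7](SC)[c:3](C)[cH:11]1.O=[C:8]=[O:2]` stands, and what changes along with it, when the group on C7 is varied.

Two bonds have to be broken, C11-C8 and C6-O2, and the drawing calls for no new bond between atoms that were apart. Both belong to one bridge. In `CO[C:1]1=[CH:10][C@H:6]2[O:2][C:8](=O)[C@@H:11]1[C:3](C)=[C:7]2SC` the atoms C6 and C11 are bridgeheads, tied to each other by three bridges: C10 and C1 joined by a double bond, C7 and C3 joined by a double bond, and the lactone link of O2 and C8, with the carbonyl oxygen on C8. Every ring of this bicyclic skeleton has six atoms. With C11-C8 and C6-O2 gone, the bridge of O2 and C8 leaves as carbon dioxide, and O2-C8 rises to a double bond. The remaining ring of C1, C10, C6, C7, C3 and C11 stands as a benzene ring in `CO[c:1]1[cH:10][cH:6][c:7](SC)[c:3](C)[cH:11]1`, with the methoxy group on C1, the methyl group on C3 and the varied group on C7.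

All four members share this skeleton and these two fixed groups. They differ at one place. C7 is bonded directly to C6, the bridgehead that carries O2, and it reaches C11, the bridgehead that carries C8, through C3. The varied group therefore stands at different distances from the two breaking bonds. In the methylthio member, C7 bears a sulfur atom with a methyl group on it. The bromo member `CO[C:1]1=[CH:10][C@H:6]2[O:2][C:8](=O)[C@@H:11]1[C:3](C)=[C:7]2Br` carries a single halogen atom there. The methoxy member `CO[C:1]1=[CH:10][C@@H:6]2[O:2][C:8](=O)[C@H:11]1[C:3](C)=[C:7]2OC` repeats the arrangement of the methylthio member with oxygen in place of sulfur, and these two form a group of their own. The trifluoromethyl member `CO[C:1]1=[CH:10][C@H:6]2[O:2][C:8](=O)[C@@H:11]1[C:3](C)=[C:7]2C(F)(F)F` joins C7 to a carbon atom bearing three fluorine atoms.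

Three things are open: how high each barrier is, how much energy the whole step releases, and how the two bonds share the work at the saddle point.

Energies are given in electronic energy at ωB97M-V/def2-TZVP//B3LYP-D3(BJ)/def2-SVP in the gas phase, unless something else is named, and a barrier is counted from the reactant at its lowest located minimum. In rising order of the barrier in electronic energy above the reactant at its lowest located minimum at ωB97M-V/def2-TZVP//B3LYP-D3(BJ)/def2-SVP in the gas phase: the trifluoromethyl member, 17.7 kcal/mol, and the bromo member, 18.3 kcal/mol, and the methoxy member, 18.4 kcal/mol, and the methylthio member, 18.6 kcal/mol, about the same. The four members span a range of 0.9 kcal/mol between the lowest and the highest value of the barrier in electronic energy above the reactant at its lowest located minimum at ωB97M-V/def2-TZVP//B3LYP-D3(BJ)/def2-SVP in the gas phase in the series.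

What is the energy of the whole step in each member? The calculation has a reaction energy of -37.3 kcal/mol in electronic energy between the separate, relaxed molecules of the two sides at ωB97M-V/def2-TZVP//B3LYP-D3(BJ)/def2-SVP in the gas phase for the methylthio member. Beside it stands a reaction energy of -40.1 kcal/mol in electronic energy between the separate, relaxed molecules of the two sides at ωB97M-V/def2-TZVP//B3LYP-D3(BJ)/def2-SVP in the gas phase for the bromo member. Next comes a reaction energy of -41.7 kcal/mol in electronic energy between the separate, relaxed molecules of the two sides at ωB97M-V/def2-TZVP//B3LYP-D3(BJ)/def2-SVP in the gas phase for the methoxy member. The fourth value is a reaction energy of -41.0 kcal/mol in electronic energy between the separate, relaxed molecules of the two sides at ωB97M-V/def2-TZVP//B3LYP-D3(BJ)/def2-SVP in the gas phase for the trifluoromethyl member.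

Now the saddle point itself. By bond order is meant the Wiberg bond order in the IAO basis, at B3LYP-D3(BJ)/def2-SVP. Where on the path does it stand? The transition state is early in all four members. Do the two bonds break evenly, or does one run ahead? At the transition state of the methylthio member, C6-O2 is further along than C11-C8, and C6-O2 is further along than C11-C8 at the transition state of the bromo member. At the transition state of the methoxy member, C11-C8 is less advanced than C6-O2, and at the transition state of the trifluoromethyl member, C11-C8 is less advanced than C6-O2.

How far has each bond moved, member by member? C11-C8 has made 23% of its change in bond order at the transition state of the methylthio member, and C6-O2 has made 52% of its change in bond order. C11-C8 has made 23% of its change in bond order at the transition state of the bromo member, and C6-O2 has made 52% of its change in bond order. C11-C8 has made 21% of its change in bond order at the transition state of the methoxy member, and C6-O2 has made 50% of its change in bond order. C11-C8 has made 24% of its change in bond order at the transition state of the trifluoromethyl member, and C6-O2 has made 51% of its change in bond order.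

How evenly, as one figure for each member, do the bonds change? The optimised structures carry a synchronicity of 0.62 at the transition state of the methylthio member and a synchronicity of 0.62 at the transition state of the bromo member. Beside these stand a synchronicity of 0.59 at the transition state of the methoxy member and a synchronicity of 0.64 at the transition state of the trifluoromethyl member.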